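How high is the barrier to this ring closure, and where does the step finish? Read the structures as drawn: `c1(OC[CH:8]=[CH2:4])[c:5]c(C)c(c(C)n1)C(N1CCC(N2CCC(/C(c3ccc(Br)cc3)=N/OCC)CC2)(C)CC1)=O>>C1C(/C(c2ccc(cc2)Br)=N/OCC)CCN(C2(C)CCN(CC2)C(c2c(C)[c:5]3[CH2:4][CH:8]COc3nc2C)=O)C1`. The drawing shows a six-membered ring closure by an aryl radical on an allyl group.

What do you see around the reacting atoms? C5 is the pyridine carbon that carries the unpaired electron, and it bears no hydrogen. One of its ring neighbours holds a methyl group. The other holds the oxygen of the side chain. That oxygen is joined to a methylene group, and this methylene carries C8. C8 is double-bonded to C4, the terminal methylene carbon.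

Which bonds have to change? C4-C5 is the new bond. C4-C8 becomes a single bond. The product has a new six-membered ring, fused to the pyridine. Its radical carbon is C8.

So what should you ask of the transition state? How far apart are C4 and C5 there, and how has C4-C8 responded? Look at the reactant, where the computation yields a C4-C8 separation of 1.32 Å in the path's first minimum. Now compare the transition state, which shows C4-C5 measuring 2.31 Å at the saddle point, beside C4-C8 measuring 1.35 Å in the transition state. The optimised product has C4-C5 at 1.51 Å at the path's product end, beside C4-C8 at 1.48 Å at the path's end.

Now for the energies. As a convention for you, counting starts at the minimum on the reactant side, in gas-phase free energy (Grimme's treatment of low modes, 298 K, 1 atm). OrbMol v2 (a neural network potential) produced both energies and geometries.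

How high is the climb? This ring closure has a barrier that comes to 7.3 kcal/mol. And where does the step finish? The calculation gives it a -37.1 kcal/mol reaction energy from one end of the path to the other. The barrier belongs to one starting conformer. The potential stands in for ωB97M-V/def2-TZVPD.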